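What could the forecaster see, and what could it not? It saw the drawn structures, the bonds that change, the level of theory and the medium. It saw no number from the calculation: no energy, no length, no charge. The step is drawn as `C[C:9]#[N+:4][S-:3].CC[C:6]#[C:2]C(=O)OC>>CC[c:6]1[s:3][n:4][c:9](C)[c:2]1C(=O)OC`. As drawn, from left to right, this step is a 1,3-dipolar cycloaddition of a nitrile sulfide to an alkyne. Partner A is `C[C:9]#[N+:4][S-:3]`, which bears S3, N4 and C9, and partner B is `CC[C:6]#[C:2]C(=O)OC`, which bears C2 and C6. In partner A the chain runs from S3 through N4 to C9, and C9 bears a methyl group. In partner B a triple bond joins C2 and C6, C2 carries the ester group and C6 carries the ethyl group. The drawn product holds a five-membered ring. Two bonds form in this step, C9-C2 and S3-C6.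

What can anyone say from this alone, before a single number is at hand? The forecaster pictured partner A as a weakly bound dipole of high energy. It expected a small gap between the frontier orbitals of the two partners, and it reasoned that this would keep the intrinsic barrier down. The forecaster thought that counting from the complex of the two partners would add to that intrinsic barrier. The forecaster expected a strong driving force toward the ring. With such a force, the transition state should come while both forming bonds were still long. The forecaster concluded that the transition state would be early, and it guessed a figure for the barrier. A sulfur-carbon bond was thought to be long by nature. S3-C6 should therefore stand at the greater distance at the transition state, and C9-C2 should be the shorter contact.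

Each of these claims needs a number of its own. A sceptic begins with the shape of the path, since every later figure depends on it. What does the path look like between its two ends? In the calculation, the path runs in one stage.

Next comes geometry: how far apart do the atoms of the new bonds stand at the saddle point? The optimised structure has C9-C2 measuring 2.40 Å at the transition state. The forecast of 2.25 Å for C9-C2 came out 0.15 Å too short, which counts as a hit. The same structure has S3-C6 measuring 2.62 Å. The forecast of 2.45 Å for S3-C6 came out 0.17 Å too short. For comparison, the finished ring has C9-C2 measuring 1.45 Å at the product end of the path and S3-C6 measuring 1.72 Å.

A distance by itself cannot say how much bonding is present, so another measure is needed. In what comes now, by bond order is meant the Wiberg bond order in the IAO basis, by charge the IAO charge, at B3LYP-D3(BJ)/def2-SVP. The saddle point carries a bond order of 0.19 for C9-C2 at the transition state and a bond order of 0.27 for S3-C6. The two triple bonds of the drawing show a bond order of 2.26 for C9-N4 and a bond order of 2.47 for C2-C6. What share of the whole change do the new bonds have behind them at this point? C9-C2 has made 16% of its change in bond order, and S3-C6 has made 22% of its change in bond order. On average the two forming bonds stand at 19% of their change in bond order, and the computed structure has a synchronicity of 0.84 at the transition state. The blind forecast that the transition state would be early holds: this is an early transition state.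

Has charge moved on the way up? On the sulfur end, the path starts with -0.16 e on S3 at the reactant end of the path and the saddle point has 0.01 e on S3 at the transition state. On the alkyne, the same two points give -0.14 e on C2 at the reactant end of the path and -0.17 e on C2 at the transition state.

The height of the saddle point is still open, and energies need a convention before they mean anything. Here barriers are counted from the complex of the two partners; unless something else is named they are given in electronic energy, in the gas phase, at M06-2X/def2-TZVP//B3LYP-D3(BJ)/def2-SVP. How much energy separates the two ends of the path? The computed answer is a reaction energy in electronic energy between the minima at the two ends of the path at M06-2X/def2-TZVP//B3LYP-D3(BJ)/def2-SVP in the gas phase that comes to -75.2 kcal/mol. What does it cost to bring each partner to its geometry at the saddle point? The electronic distortion energy of partner A at B3LYP-D3(BJ)/def2-SVP in the gas phase, 11.2 kcal/mol, and that of partner B, 11.2 kcal/mol, are about the same. And what do the two partners give back to each other there? The calculation has an electronic interaction energy of -19.5 kcal/mol between the two distorted partners at the transition state at B3LYP-D3(BJ)/def2-SVP in the gas phase. One height, taken from the separated molecules, comes out as a barrier of 3.0 kcal/mol in electronic energy above the separated molecules at B3LYP-D3(BJ)/def2-SVP in the gas phase. The last height to ask for is a barrier of 16.2 kcal/mol in electronic energy above the complex of the two partners at M06-2X/def2-TZVP//B3LYP-D3(BJ)/def2-SVP in the gas phase. The blind forecast of 12.5 kcal/mol for the barrier in electronic energy above the complex of the two partners at M06-2X/def2-TZVP//B3LYP-D3(BJ)/def2-SVP in the gas phase came out 3.7 kcal/mol too low.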